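The groups at the reacting atoms can be read off the drawing: `C[C@H:1](c1ncco1)[OH:6].C1C[C:9](=[O:8])C1>>C[C:1](c1ncco1)=[O:6].C1C[CH:9]([OH:8])C1`. As drawn, from left to right, this step is an uncatalysed transfer of two hydrogens from an alcohol to a carbonyl group. In the alcohol `C[C@@H:1]([OH:6])c1ncco1`, C1 carries a methyl group, the hydroxyl oxygen O6 with its hydrogen H6, the hydrogen H1 and an oxazole ring, a five-membered ring joined to C1 through the ring carbon that stands between the ring nitrogen and the ring oxygen. C1 is a stereocentre, drawn as one enantiomer. The partner `[O:8]=[C:9]1CCC1` is cyclobutanone: its carbonyl carbon C9 is a member of a four-membered ring, has a methylene group on either side and bears the oxygen O8. H1 passes from C1 to C9, so H1-C1 breaks and H1-C9 forms. H6 passes from O6 to O8, so O6-H6 breaks and H6-O8 forms. C1-O6 rises to a double bond, and C9-O8 drops to a single bond. The products are the ketone `C[C:1](=[O:6])c1ncco1`, in which C1 has three neighbours, and cyclobutanol `[OH:8][CH:9]1CCC1`, whose C9 carries the former H1 and whose O8 carries the former H6.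

Nothing was optimised in a solvent model: the gas-phase geometries are kept, and the energy in such a model is computed on them as they are; barriers are told in electronic energy, at B3LYP-D3(BJ)/def2-SVP; a barrier is counted from the separated molecules. From the gas phase to a conductor-like polarizable continuum model of toluene this step's barrier goes from 21.5 kcal/mol to 22.2 kcal/mol: the change of medium shifts the barrier by +0.7 kcal/mol. Across the 249 steps counted in this class, this change of medium moves the barrier by +1.4 kcal/mol in the median; +1.0 kcal/mol to +1.7 kcal/mol covers eight of ten steps; this step is one of the counted; it lies below that span. When a further step of the class is taken up, its barrier in the gas phase plus 1.4 kcal/mol stands for the one in the conductor-like model of toluene; the margin on that is 0.4 kcal/mol (so far does the span reach from its median); the margin takes up the spread of the shift: how near a continuum model comes to a real solvent is another matter. This step's barrier by the rule is 21.5 kcal/mol plus 1.4 kcal/mol, which is 22.9 kcal/mol, while the conductor-like model of toluene gives 22.2 kcal/mol, and that leaves 0.7 kcal/mol, outside the margin; with nothing added the gap would be the same, 0.7 kcal/mol. On the same geometries the more reliable ωB97M-V/def2-TZVP gives this step a gas-phase barrier of 31.1 kcal/mol.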